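In `O=[N+]([O-])c1cc2nsnc2cc1[C:8]#[CH:2].Fc1ccc(C[N:4]=[N+:1]=[N-:6])cc1>>O=[N+]([O-])c1cc2nsnc2cc1-[c:8]1[cH:2][n:4](Cc2ccc(F)cc2)[n:1][n:6]1` the groups beside the reacting atoms can be read directly from the drawing. C8 is bonded to a ring carbon of the substrate, and the neighbouring ring carbon bears the nitro group. C2 carries one hydrogen. The same benzene ring is fused to a five-membered ring of sulfur, two nitrogens and two carbons. In the fluorobenzyl azide, N4 is bonded to the methylene of the fluorobenzyl group, N1 is the central nitrogen and N6 is the terminal one. The new bonds are C2-N4 and C8-N6. The product has a five-membered ring of three nitrogens and two carbons. Read left to right, the step is a cycloaddition of an azide to a terminal alkyne that gives the 1,4-triazole.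

The forecaster had the drawings, the bonds that change, the method and the questions, and no number. The forecaster reasoned that bending the azide and the alkyne out of linearity should be the main cost. It reasoned that the nitro group and the fused ring should lower the acceptor orbital of the alkyne and strengthen its interaction with the donor orbital of the azide. The forecaster thought that C2 should be the electrophilic end for attack by the more nucleophilic N4. The forecaster assumed that dispersion contact between the fluorobenzyl ring and the flat bicycle should pull down the energy of the transition state in the gas phase. The forecaster expected N6 to stand closer to C8 than N4 to C2 in the transition structure. It reasoned that the benzyl group should hamper the bond at N4. It judged that polarisation toward C2 should reduce this asymmetry and should not reverse it.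

Energies and structures were produced by the neural network potential OrbMol v2. The potential aims to copy ωB97M-V with def2-TZVPD. Energies and geometries both carry a correction from a small network trained on like steps at the potential's target DFT level. Throughout, barriers count from the isolated molecules, in gas-phase electronic energy.

How far apart are the reacting atoms at the saddle point? In the optimised structure, C8-N6 in the transition state, 2.22 Å, is longer than C2-N4, 2.06 Å. The blind forecast of 2.20 Å for C2-N4 in the transition state was 0.14 Å too long. Turning to the other new bond, the forecast of 2.12 Å for C8-N6 ended up 0.10 Å too short.

How much bonding do these distances carry? GFN2-xTB yielded charges and Wiberg bond orders. The two new bonds show a bond order of 0.29 for C2-N4 in the transition state and a bond order of 0.23 for C8-N6. Within the alkyne and the azide, the computation yields a bond order of 2.51 for C2-C8, a bond order of 1.47 for N4-N1 and a bond order of 2.11 for N1-N6.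

Which partner gives up electrons? The fluorobenzyl azide has given up electron density at the saddle point, and the substrate has taken up electron density at the transition state.

On the product side, the new bonds come out as a C2-N4 distance of 1.35 Å at the product end of the path and a C8-N6 distance of 1.36 Å at the product end of the path.

How high is the step? The computed profile has a barrier that comes to 15.3 kcal/mol. As to this height, the blind forecast of 16.0 kcal/mol for the barrier proved 0.7 kcal/mol too high. The step closes with a -76.7 kcal/mol reaction energy between the separated, relaxed molecules of both sides. The path was traced from one initial conformer.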